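Start with the drawing: `C[c:6]1nc[cH:7][n:5][n:3]1.[CH:2]#[CH:4]>>C[c:6]1nc[cH:7][cH:4][cH:2]1.[N:5]#[N:3]`. The six-membered ring of `C[c:6]1nc[cH:7][n:5][n:3]1` holds three nitrogens. C6 carries the methyl group, and its ring neighbours are N3 and the unlabelled ring nitrogen. C7 carries a hydrogen and stands between N5 and an unlabelled ring carbon. N3 and N5 are bonded to each other, and they link C6 to C7 along one side of the ring. C6 and C7 therefore face each other across the ring. The partner, `[CH:2]#[CH:4]`, has a hydrogen on each of C2 and C4 and nothing else.

What must change? Two bonds form, C6-C2 and C7-C4. Two bonds break, C6-N3 and N5-C7. N3 and N5 leave the ring as `N#N`, and C2 and C4 take their places in the new ring of `Cc1ccccn1`. The saddle point and the minima on both sides were optimised at B3LYP-D3(BJ)/def2-SVP, and each other level you meet here is a single point on those geometries. As drawn, from left to right, this step is a Diels-Alder reaction of a triazine or pyridazine with an alkyne in which dinitrogen leaves in the same kinetic step. From the saddle point the path followed at this level leads down to the aromatic ring and N2 and passes the bicyclic adduct's geometry without stopping at a minimum.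

Two questions are open. How high is the saddle point? And how far does that number differ from level to level? Unless something else is named, an energy here is an electronic energy at B3LYP-D3(BJ)/def2-SVP in the gas phase, and a barrier is counted from the separated molecules. The calculation arrives at a barrier in electronic energy above the separated molecules at B3LYP-D3(BJ)/def2-SVP in the gas phase that comes to 20.4 kcal/mol.

Now the other levels, taken name by name. The first single point brings a barrier in electronic energy above the separated molecules at B3LYP/6-31G(d)//B3LYP-D3(BJ)/def2-SVP in the gas phase that comes to 25.8 kcal/mol. Then comes a new name with two basis sets, and its first single point yields a barrier in electronic energy above the separated molecules at PBE0-D3(BJ)/def2-SVP//B3LYP-D3(BJ)/def2-SVP in the gas phase that comes to 17.0 kcal/mol. Its partner delivers a barrier in electronic energy above the separated molecules at PBE0-D3(BJ)/def2-TZVP//B3LYP-D3(BJ)/def2-SVP in the gas phase that comes to 19.0 kcal/mol. The final pair opens with a barrier in electronic energy above the separated molecules at ωB97X-D/6-311+G(d,p)//B3LYP-D3(BJ)/def2-SVP in the gas phase that comes to 25.1 kcal/mol. Its second member comes out with a barrier in electronic energy above the separated molecules at ωB97X-D/def2-TZVP//B3LYP-D3(BJ)/def2-SVP in the gas phase that comes to 26.2 kcal/mol.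

Now the reaction energies, in the same sequence. You start from a reaction energy in electronic energy between the separate, relaxed molecules of the two sides at B3LYP-D3(BJ)/def2-SVP in the gas phase that comes to -100.0 kcal/mol. The first single point has a reaction energy in electronic energy between the separate, relaxed molecules of the two sides at B3LYP/6-31G(d)//B3LYP-D3(BJ)/def2-SVP in the gas phase that comes to -99.4 kcal/mol. The next pair brings a reaction energy in electronic energy between the separate, relaxed molecules of the two sides at PBE0-D3(BJ)/def2-SVP//B3LYP-D3(BJ)/def2-SVP in the gas phase that comes to -101.9 kcal/mol, and then a reaction energy in electronic energy between the separate, relaxed molecules of the two sides at PBE0-D3(BJ)/def2-TZVP//B3LYP-D3(BJ)/def2-SVP in the gas phase that comes to -100.6 kcal/mol. The final pair brings a reaction energy in electronic energy between the separate, relaxed molecules of the two sides at ωB97X-D/6-311+G(d,p)//B3LYP-D3(BJ)/def2-SVP in the gas phase that comes to -100.7 kcal/mol, and then a reaction energy in electronic energy between the separate, relaxed molecules of the two sides at ωB97X-D/def2-TZVP//B3LYP-D3(BJ)/def2-SVP in the gas phase that comes to -101.3 kcal/mol.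

Back to the barrier. What does each change of level amount to, measured from the level of the geometries? Begin again with the first single point: in electronic energy in the gas phase, the change from B3LYP-D3(BJ)/def2-SVP to B3LYP/6-31G(d)//B3LYP-D3(BJ)/def2-SVP raises the barrier, counted from the separated molecules, by 5.4 kcal/mol. On to the next pair: in electronic energy in the gas phase, the change from B3LYP-D3(BJ)/def2-SVP to PBE0-D3(BJ)/def2-SVP//B3LYP-D3(BJ)/def2-SVP lowers the barrier, counted from the separated molecules, by 3.4 kcal/mol. For its partner, in electronic energy in the gas phase, the change from B3LYP-D3(BJ)/def2-SVP to PBE0-D3(BJ)/def2-TZVP//B3LYP-D3(BJ)/def2-SVP lowers the barrier, counted from the separated molecules, by 1.4 kcal/mol. Now the final pair: in electronic energy in the gas phase, the change from B3LYP-D3(BJ)/def2-SVP to ωB97X-D/6-311+G(d,p)//B3LYP-D3(BJ)/def2-SVP raises the barrier, counted from the separated molecules, by 4.7 kcal/mol. And for its second member, in electronic energy in the gas phase, the change from B3LYP-D3(BJ)/def2-SVP to ωB97X-D/def2-TZVP//B3LYP-D3(BJ)/def2-SVP raises the barrier, counted from the separated molecules, by 5.8 kcal/mol.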